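Start with the bonds that have to be made and broken, and read them off the labels on both sides of the arrow: `O=[N+]([O-])c1ccc([C:5](=[S:1])[O:6][c:9]2ccccc2)cc1>>O=[N+]([O-])c1ccc([C:5]([S:1][c:9]2ccccc2)=[O:6])cc1`. C9-S1 is the new bond, and C9-O6 is the one that is lost. The step drawn here, read from left to right, is a 1,3 shift of an aryl group from oxygen to sulfur in O-aryl thiono compounds. What do you have on the left? A thiono ester: C5 carries a double bond to S1, a single bond to O6 and a para-nitrophenyl ring, and O6 carries a phenyl ring through its ring carbon C9. What do you have on the right? A thioester, an isomer of the molecule on the left. O6-C5 rises to a double bond, and C5-S1 drops to a single bond. Now look at each reacting atom in turn. What does C9 carry? It is a ring carbon of a plain phenyl group, bonded to two ring neighbours, and no other ring position of that phenyl group bears a substituent. C5 bears no hydrogen, and its third partner on both sides is a ring carbon of the second ring. That ring has a nitro group para to C5, drawn with a formal plus charge on nitrogen and a formal minus charge on one of its oxygens. And the two heteroatoms? On the left, O6 has two neighbours and S1 has one; on the right, S1 has two neighbours and O6 has one.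

The two levels differ in how the energy is computed, not in the structures: the geometries are those of B3LYP-D3(BJ)/def2-SVP; all energies are electronic energies in the gas phase; reaction energies are differences between the reactant and the product, each at its lowest located minimum. This step's reaction energy is -8.8 kcal/mol at B3LYP-D3(BJ)/def2-SVP and -11.6 kcal/mol at B3LYP-D3(BJ)/def2-TZVP: the reaction energy shifts by -2.8 kcal/mol. For this class (253 counted steps), shifts run from -2.9 kcal/mol to -2.2 kcal/mol in eight cases of ten, with a median of -2.4 kcal/mol; this step is among those counted and lies inside that span. As to a further step of the class, its reaction energy at B3LYP-D3(BJ)/def2-SVP less 2.4 kcal/mol stands for the one at B3LYP-D3(BJ)/def2-TZVP, usually to within 0.5 kcal/mol, that span's farthest reach from its median; what the margin covers is the shift's spread among the counted steps, not the error of either level. Worked on this step, -8.8 kcal/mol less 2.4 kcal/mol makes -11.2 kcal/mol; at B3LYP-D3(BJ)/def2-TZVP the calculation gives -11.6 kcal/mol; the difference, 0.4 kcal/mol, is inside the margin; taken over unchanged, the value at B3LYP-D3(BJ)/def2-SVP would lie 2.8 kcal/mol from the one at B3LYP-D3(BJ)/def2-TZVP.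

How often such an estimate holds was counted on some computed cases of the class; for further cases it may hold less often.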